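`C1CC1[N+:2](=[CH2:4])[O-:5].O=C/[CH:8]=[CH:7]/C(F)(F)F`

Study notes on one nitrone step, for rereading later. Start with what sits on the reacting atoms as drawn. C4 is a methylene end with two hydrogens, double-bonded to N2. N2 carries a formal plus charge and the cyclopropyl ring, and it is also bonded to O5, which carries a formal minus charge. On the other partner, C8 and C7 are the two carbons of the double bond, each with one hydrogen: the formyl group stands on C8 and the trifluoromethyl group on C7. Written out, the step is `C1CC1[N+:2](=[CH2:4])[O-:5].O=C/[CH:8]=[CH:7]/C(F)(F)F>>O=C[C@H:8]1[CH2:4][N:2](C2CC2)[O:5][C@@H:7]1C(F)(F)F`.

The step drawn here, read from left to right, is a 1,3-dipolar cycloaddition of a nitrone to an alkene.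

In the drawing, two bonds form, C4-C8 and O5-C7. C4-N2 drops to a single bond, and C8-C7 drops to a single bond as well. N2-O5 is drawn single on both sides. Reading round the drawn ring gives C4, N2, O5, C7, C8: five atoms, with the cyclopropyl ring on N2, the formyl group on C8 and the trifluoromethyl group on C7. The formal charges on N2 and O5 are gone in that drawing, and C7 and C8 are now stereocentres. The transition state in the calculation is endo, with the formyl group as reference group, and s-cis at the carbonyl group on C8; the reacting atoms form a ring of five atoms there.

Conventions for everything below: unless something else is named, an energy here is an electronic energy at B3LYP-D3(BJ)/def2-SVP in the gas phase and a barrier is counted from the complex of the two partners. Also, bond orders are Wiberg bond orders in the IAO basis. The path runs in one stage.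

The atoms to watch are C4 with C8 and O5 with C7. The point at 24% of the stretch of the path in which the bonds change has an electronic energy at B3LYP-D3(BJ)/def2-SVP in the gas phase of 4.8 kcal/mol above the complex of the two partners, with 2.49 Å for C4-C8 (bond order 0.14), 2.15 Å for O5-C7 (0.23).

Where does the transition state lie? The transition state lies at 52% of the stretch of the path in which the bonds change.

What are the distances between C4 and C8, and between O5 and C7, at that place? The point at 52% of the stretch of the path in which the bonds change has an electronic energy at B3LYP-D3(BJ)/def2-SVP in the gas phase of 8.8 kcal/mol above the complex of the two partners, with 2.17 Å for C4-C8 (bond order 0.39), 1.90 Å for O5-C7 (0.48).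

How far have the two forming bonds come at that saddle point, counted in bond order? The two forming bonds have made 42% of their change in bond order at the transition state, on average: by that measure (under 40% early, over 60% late) it is central; where it lies on the way, in per cent of the stretch, is another measure.

How high is that saddle point? The calculation finds an 8.8 kcal/mol barrier at B3LYP-D3(BJ)/def2-SVP in the gas phase, in electronic energy, above the complex of the two partners. Beside it stands a 9.9 kcal/mol barrier at ωB97M-V/def2-TZVP//B3LYP-D3(BJ)/def2-SVP in the gas phase, in electronic energy, above the complex of the two partners.

Now C4-C8 and O5-C7 once more, on the other side of the saddle point. The point at 99% of the stretch of the path in which the bonds change has an electronic energy at B3LYP-D3(BJ)/def2-SVP in the gas phase of 13.1 kcal/mol below the complex of the two partners, with 1.62 Å for C4-C8 (bond order 0.90), 1.48 Å for O5-C7 (0.91).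

The point at 99% of that stretch is not the path's end: its energy stands 5.8 kcal/mol above the minimum at the product end of the path. The step carries a -18.9 kcal/mol reaction energy at B3LYP-D3(BJ)/def2-SVP in the gas phase, in electronic energy, between the minima at the two ends of the path.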